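Let us put on the board what the forecaster could see, and what not. It had the two drawn structures, `C=C(C)[N+:2](N)([O-:9])[CH3:5]` and `C=C(C)[N:2](N)[O:9][CH3:5]`, the two bonds that change, the level and the medium. It had no energy, no distance and no bond order from any calculation.

What do the drawings themselves tell us? In the reactant N2 carries a formal positive charge and four substituents: an isopropenyl group, an amino group, the oxide oxygen O9 with its formal negative charge, and the methyl carbon C5. In the product the formal charges are gone, N2 has three substituents, and the methyl carbon sits on O9. N2 and O9 are bonded on both sides. Between the two pictures C5-N2 breaks and C5-O9 forms, and the three reacting atoms make a ring of three at the transition state.

Now the reasoning. The forecaster pictured the methyl carbon bridging N2 and O9 with partial bonds to both. It reasoned that the migrating carbon would have to go near-planar and almost cationic, so the barrier should be high. It thought that the overlap in the small ring would be poor, and that no lone pair on the carbon could ease the bridging. The forecaster argued that the amino group and the alkenyl group would feed electron density toward N2, so the climb should come out below that of a plain trialkyl case. It expected the product to lie below the reactant because the formal charge separation would vanish and the lone pair on nitrogen could delocalise into the alkene. The forecaster judged that the geometry of the ring would keep the two partial bonds alike in length, so the transition state should be central. It expected the breaking bond to be the longer of the two and the forming bond to be only slightly shorter.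

We turn to the saddle point, geometry before anything else. The calculation gives C5-N2 at 1.83 Å and C5-O9 at 1.92 Å at the transition state. The forecaster's guess that the breaking bond would be the longer does not hold. For the electronic side we note that the bond orders are of Wiberg's kind, in the IAO basis and the charges are IAO charges, at B3LYP-D3(BJ)/def2-SVP on the data set's geometries. At the saddle point the calculation gives a C5-N2 bond order of 0.48 at the transition state and a C5-O9 bond order of 0.40. On how far each has come: C5-N2 has made 48% of its change in bond order, and C5-O9 has made 37% of its change in bond order. As a single figure, on average the two forming and breaking bonds stand at 43% of their change in bond order. On the three ring atoms the calculation puts a charge of 0.16 e on N2, a charge of -0.16 e on C5 and a charge of -0.57 e on O9.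

How high does this lie? A word on convention: what follows is electronic energy at B3LYP-D3/TZVP in the gas phase wherever nothing else is named, with each barrier counted from the reactant as the data set optimised it on its own. The RGD1 data set reports no path followed from this saddle point at a DFT level; it assigned the saddle point to this reaction with a trained classifier; the energies, at B3LYP-D3/TZVP, are the set's own, and the bond orders and charges are ours, at B3LYP-D3(BJ)/def2-SVP on the set's geometries. The data set lists this step in the opposite direction: the side told here as the reactant is the one that it lists as the product, and the barrier told here is counted from the data set's own energies of the saddle point and of that side. For the methyl shift the calculation gives a barrier of 55.5 kcal/mol in electronic energy at B3LYP-D3/TZVP in the gas phase (above the reactant as the data set optimised it on its own). Between the two sides it gives a reaction energy of -12.8 kcal/mol in electronic energy at B3LYP-D3/TZVP in the gas phase (between the molecules of the two sides, each as the data set optimised it on its own). For the way back it gives a reverse barrier in electronic energy at B3LYP-D3/TZVP in the gas phase (above the product as the data set optimised it on its own) that comes to 68.3 kcal/mol.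

Now we go down the board item by item. On the height: the blind forecast of 45.0 kcal/mol for the barrier in electronic energy at B3LYP-D3/TZVP in the gas phase (above the reactant as the data set optimised it on its own) lies 10.5 kcal/mol under the calculated value. On the breaking bond: the blind forecast of 2.05 Å for C5-N2 at the transition state is 0.22 Å longer than the calculated value. On the forming bond: the forecast of 1.95 Å for C5-O9 is 0.03 Å longer than the calculated value and counts as a hit. On the look of the saddle point: the blind forecast that the transition state would be central holds: the saddle point is central.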